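`[CH3:9][OH:6].C[C:4](C)=[N:8]c1ccncc1`

Two methyl groups sit on the imine carbon C4 and a pyridine ring sits on the imine nitrogen N8 in the reaction as drawn, `[CH3:9][OH:6].C[C:4](C)=[N:8]c1ccncc1>>[CH2:9]=[O:6].C[CH:4](C)[NH:8]c1ccncc1`. As drawn, from left to right, this step is an uncatalysed transfer of two hydrogens from an alcohol to an imine. The alcohol is methanol: C9 bears three hydrogens, H9 among them, and a hydroxyl group made up of O6 and H6. The pyridine ring is joined to N8 through the carbon opposite the ring nitrogen. Between the two molecules, H9 passes from C9 to C4: H9-C9 breaks and H9-C4 forms. H6 passes from O6 to N8: O6-H6 breaks and H6-N8 forms. C9-O6 rises to a double bond, and methanol ends as formaldehyde, with two hydrogens on C9. C4-N8 drops to a single bond, and the imine ends as an amine in which C4 is the central carbon of an isopropyl group and N8 bears the former H6, that isopropyl group and the ring. As its zero a barrier has the separated molecules; all barriers rest on electronic energies from B3LYP-D3(BJ)/def2-SVP; the geometries are those optimised in the gas phase, and a solvent model enters by single-point energies on them. This step's barrier is 19.8 kcal/mol in the gas phase and 20.9 kcal/mol in a conductor-like polarizable continuum model of toluene; that makes a shift of +1.1 kcal/mol. Looking at all 167 counted steps of this class, a median shift of +0.8 kcal/mol is found, and a span of +0.4 kcal/mol to +1.1 kcal/mol for eight of ten; this step belongs to those counted and lies at the upper edge of that span. If a further step of this class is in question, add 0.8 kcal/mol to the value in the gas phase, and the result estimates that step's barrier in the conductor-like model of toluene; that estimate has a margin of 0.4 kcal/mol (so far does the span reach from its median); the margin is on the shift alone, not on how true the continuum model is. On the present step 19.8 kcal/mol plus 0.8 kcal/mol comes out at 20.6 kcal/mol, beside 20.9 kcal/mol computed in the conductor-like model of toluene; the gap, 0.3 kcal/mol, lies inside the margin; with nothing added the gap would be 1.1 kcal/mol. On the same geometries the more reliable ωB97M-V/def2-TZVP gives this step a gas-phase barrier of 31.5 kcal/mol.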